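`CC(C)(C)[CH:6]=[C:7]=O.CC(C)=[C:2]=[O:9]`

Two bonds have to be made: C6-C2 forms, and C7-O9 forms. No bond breaks as drawn; C6-C7 drops to a single bond, and C2-O9 drops to a single bond. The whole reaction, with its reacting atoms labelled, is `CC(C)(C)[CH:6]=[C:7]=O.CC(C)=[C:2]=[O:9]>>CC(C)=[C:2]1[C@@H:6](C(C)(C)C)[C:7](=O)[O:9]1`.

One partner is tert-butylketene, `CC(C)(C)[CH:6]=[C:7]=O`. Its two cumulated double bonds run from C6 through C7 to an oxygen that carries no label. C6 is the end carbon and bears one hydrogen and the tert-butyl group. C7 is the central carbon and has no substituent of its own. The other partner is dimethylketene, `CC(C)=[C:2]=[O:9]`. Its central carbon is C2, which is double-bonded to O9 on one side and, on the other, to a carbon that bears two methyl groups. That carbon is drawn with the same double bond to C2 in the reactant and in the product.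

The product is `CC(C)=[C:2]1[C@@H:6](C(C)(C)C)[C:7](=O)[O:9]1`, and its ring has four members. Going round it, one meets C2, C6, C7 and O9. C6 and C7 come from tert-butylketene, and C2 and O9 come from dimethylketene, so each partner supplies two ring atoms. The tert-butyl group stays on C6, which is now a ring carbon between C2 and C7 and carries one hydrogen; the product is drawn with a defined configuration at this centre. The two methyl groups stay on their carbon, which now stands outside the ring, attached to C2 by its double bond. C7 keeps the unlabelled oxygen as a carbonyl oxygen outside the ring. O9 is the ring oxygen, with C2 and C7 as its neighbours.

As drawn, this reaction is a [2+2] cycloaddition of two ketenes to a 4-alkylidene beta-lactone (the diketene type); a card of that class is counted over 30 such reactions that we have computed ourselves, each with a path that joins its two ends; all of them pair ketene or a monosubstituted ketene with a disubstituted ketene, come from parent structures in which the group on the end carbon of one ketene and the second group, beside methyl, on the end carbon of the other are varied, and have 11 to 14 non-hydrogen atoms in all. A barrier counts from the separated molecules; all energies are electronic, at ωB97M-V/def2-TZVP//B3LYP-D3(BJ)/def2-SVP in the gas phase. From 10.9 kcal/mol to 21.1 kcal/mol run the middle eight tenths of the card's barriers; the median of all is 16.6 kcal/mol. Tried on its own members, each left out in turn, the median of the others misses the calculated barrier by 3.7 kcal/mol on the mean; 33% of these estimates lie within two kcal/mol. Left out in its turn, this reaction is given 16.6 kcal/mol. Calculated, the barrier is 24.0 kcal/mol. This barrier lies over the upper end of the span in which eight of ten of the card's barriers lie. The estimate is 7.4 kcal/mol too low; this miss is larger than the card's mean error, 3.7 kcal/mol. At the saddle point, for C6-C2 eight of ten of the card's reactions have 1.65 Å to 2.11 Å, the card estimates 1.90 Å, and the calculation gives 2.04 Å; for C7-O9 eight of ten of the card's reactions have 2.09 Å to 2.48 Å, the card estimates 2.41 Å, and the calculation gives 2.05 Å. The saddle point is early, judged by how far the bond changes have come.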